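The bonds to account for in `C[C@]1(Cl)C[C@@H:5]2[C:2](=O)[O:3][C@H:7]1[CH:6]=[CH:9]2>>O=[C:2]=[O:3].C[C@]1(Cl)C[CH:5]=[CH:9][CH:6]=[CH:7]1` are C5-C2 and C7-O3: both have to break, and the drawing shows no bond forming between atoms that were apart. A sceptic checks that drawing atom by atom. C5 and C7 are the two bridgeheads of the bicycle. Three bridges join them: C2 with O3, the pair C9 and C6, and the methylene with the carbon that carries the methyl group and the chlorine. Cutting C5-C2 and C7-O3 takes the bridge of C2 and O3 away whole, with its carbonyl oxygen, and O3-C2 gains double-bond character, which gives carbon dioxide. In the remaining ring of six atoms, C5-C9 rises to a double bond, C6-C7 rises to a double bond, and C9-C6 drops to a single bond.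

As drawn, from left to right, this step is a retro-Diels-Alder loss of carbon dioxide from the bicyclic adduct of a 2-pyrone and an alkene.

What has to be known now is what this costs, and what such a figure is worth. The saddle point and the minima on both sides were optimised at B3LYP-D3(BJ)/def2-SVP; every other level in this account is a single point on those geometries. Two questions stay open. How high is the barrier at each level? And how far does each figure differ from the one at the geometry's own level?

To fix the terms, energies are given in electronic energy at B3LYP-D3(BJ)/def2-SVP in the gas phase and a barrier is counted from the reactant at its lowest located minimum, unless something else is named. Start, then, at the geometry's own level: how high is the saddle point? The calculation finds a 31.8 kcal/mol barrier above the reactant at its lowest located minimum, in electronic energy at B3LYP-D3(BJ)/def2-SVP in the gas phase. And what separates the two ends of the step? Here they stand at a -5.5 kcal/mol reaction energy between the separate, relaxed molecules of the two sides, in electronic energy at B3LYP-D3(BJ)/def2-SVP in the gas phase.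

A figure from a single level leaves the sceptic asking what happens when only the basis set changes. This single point returns a 29.2 kcal/mol barrier above the reactant at its lowest located minimum, in electronic energy at B3LYP-D3(BJ)/def2-TZVP//B3LYP-D3(BJ)/def2-SVP in the gas phase. For the two ends of the step it has a -12.1 kcal/mol reaction energy between the separate, relaxed molecules of the two sides, in electronic energy at B3LYP-D3(BJ)/def2-TZVP//B3LYP-D3(BJ)/def2-SVP in the gas phase. Set against B3LYP-D3(BJ)/def2-SVP, B3LYP-D3(BJ)/def2-TZVP//B3LYP-D3(BJ)/def2-SVP lowers the barrier, counted from the reactant at its lowest located minimum, by 2.6 kcal/mol; both barriers are in electronic energy in the gas phase.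

One change of basis set is still one case. What if the functional is another one as well? With another functional on that basis set, the saddle point stands at a 37.1 kcal/mol barrier above the reactant at its lowest located minimum, in electronic energy at ωB97X-D/def2-TZVP//B3LYP-D3(BJ)/def2-SVP in the gas phase. The two ends of the step come to a -7.9 kcal/mol reaction energy between the separate, relaxed molecules of the two sides, in electronic energy at ωB97X-D/def2-TZVP//B3LYP-D3(BJ)/def2-SVP in the gas phase. Set against B3LYP-D3(BJ)/def2-SVP, ωB97X-D/def2-TZVP//B3LYP-D3(BJ)/def2-SVP raises the barrier, counted from the reactant at its lowest located minimum, by 5.3 kcal/mol; both barriers are in electronic energy in the gas phase.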